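Right, I start from the drawing: `N#CC[C:6]#[N+:5][N-:4][CH:3]=[CH2:2]>>N#CC[C:6]1=[N:5][N:4]=[CH:3][CH2:2]1`. C6 carries a methylene group, and that methylene carries a cyano group. The cyano group stays outside everything that changes. From C6 the chain runs through N5 and N4 to C3 and C2. N5 bears the formal plus charge and N4 the formal minus charge. C3 and C2 make up the vinyl group on N4, and C2 is a bare methylene end.

Now the right-hand side. The product is drawn with a five-membered ring and with both formal charges gone. C6-C2 forms, and it is the one new bond as drawn. C6-N5 drops from triple to double. N4-C3 rises to a double bond. C3-C2 drops to a single bond.

The step drawn here, read from left to right, is a 1,5-electrocyclisation of an N-vinyl nitrile imine.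

So I have my questions. How high is the barrier of this step? From which minimum do I count it? What becomes of the number when I change the level of theory?

I fix the convention now: barriers are counted from the reactant at its lowest located minimum; unless something else is named they are given in electronic energy, in the gas phase, at ωB97M-V/def2-TZVP//B3LYP-D3(BJ)/def2-SVP. For this step the calculation has a barrier in electronic energy above the reactant at its lowest located minimum at ωB97M-V/def2-TZVP//B3LYP-D3(BJ)/def2-SVP in the gas phase that comes to 13.6 kcal/mol.

Next, the starting point. One molecule reacts here, and I count from that molecule. The path itself begins at a minimum at its reactant end, and that minimum is a starting point of its own. The same saddle point, counted from there, carries a barrier in electronic energy above the minimum at the reactant end of the path at ωB97M-V/def2-TZVP//B3LYP-D3(BJ)/def2-SVP in the gas phase that comes to 13.1 kcal/mol.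

Now I go back to the lowest minimum as my zero and turn to the level of theory. Keeping the structures of the saddle point and of the minima on both sides as B3LYP-D3(BJ)/def2-SVP gave them, the barrier in electronic energy above the reactant at its lowest located minimum in the gas phase is 17.8 kcal/mol at B3LYP-D3(BJ)/def2-SVP, 15.4 kcal/mol at B3LYP-D3(BJ)/6-31G(d), 15.8 kcal/mol at M06-2X/6-31G(d) and 13.6 kcal/mol at ωB97M-V/def2-TZVP.

I take two of these against the level that produced the geometries. Going from B3LYP-D3(BJ)/def2-SVP to B3LYP-D3(BJ)/6-31G(d)//B3LYP-D3(BJ)/def2-SVP, in electronic energy in the gas phase, lowers the barrier, counted from the reactant at its lowest located minimum, by 2.4 kcal/mol. Going from B3LYP-D3(BJ)/def2-SVP to M06-2X/6-31G(d)//B3LYP-D3(BJ)/def2-SVP, in electronic energy in the gas phase, lowers the barrier, counted from the reactant at its lowest located minimum, by 2.0 kcal/mol.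

That leaves the question of where the step leads, and the ring product is my end point. The calculation assigns this step a reaction energy in electronic energy between the minima at the two ends of the path at B3LYP-D3(BJ)/def2-SVP in the gas phase that comes to -41.1 kcal/mol. The computed step also has a reaction energy in electronic energy between the minima at the two ends of the path at ωB97M-V/def2-TZVP//B3LYP-D3(BJ)/def2-SVP in the gas phase that comes to -53.5 kcal/mol.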